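`c1[cH:7][c:9]2[c:6](-[c:4]3[cH:8]ccc(C)[c:1]3[CH3:5])[n:2]oc2c(Cl)c1OCC(O)=O`

How high is the barrier for the motion about C6-C4 in this molecule? An exam answer starts from the drawing, then forecasts, then computes.

The structure to read is `c1[cH:7][c:9]2[c:6](-[c:4]3[cH:8]ccc(C)[c:1]3[CH3:5])[n:2]oc2c(Cl)c1OCC(O)=O`. The moving part is C6-C4, the bond from a dimethylphenyl ring to the five-membered ring of a fused system, whose benzene ring carries a chlorine and an oxyacetic acid chain. The motion is the passage of two joined aromatic rings through one plane. Around C6-C4, C1 bears a methyl group, C8 bears a hydrogen, C9 belongs to a fused ring and N2 is bare. Energies and geometries were computed with OrbMol v2, which is a neural network potential.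

The forecaster began with the ortho positions and noted that the methyl on C1 was held by its neighbouring methyl, which stopped it from bending away and left it stiffer than a lone ortho methyl. It took the named flat form as the easier of the two planar passages, with that methyl sliding past the bare nitrogen and H8 meeting H7. The five-membered ring, it reasoned, splayed its exocyclic bonds outward and widened both gaps, which kept the contact at the nitrogen mild, perhaps softened further by a weak attraction between a methyl hydrogen and the lone pair. It still charged a cost for the hydrogen-to-hydrogen contact and for the lost relief at the methyl, offset a little by regained conjugation across the bond. It therefore placed the barrier clearly below that of a biaryl in which a methyl must pass a real ortho hydrogen on a six-membered ring. The chlorine and the oxyacetic acid chain seemed too remote to add anything beyond faint electronic effects. At the minimum it saw the methyl pushing the rings well out of plane, while the open nitrogen side did not demand a right angle between them.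

Energies are gas-phase electronic energy, counted from the starting form. The calculation shows a barrier of 4.5 kcal/mol. The path began from one initial conformer. For the barrier the guess, 4.5 kcal/mol, equals what was computed. At the top of the barrier the twist of one ring against the other comes to 0°; it is about 50° in the starting form and about 50° in the final form. On the twist at the start the forecaster said 53°, which is about 3° too wide. At the top of the barrier C9 faces C8 and N2 faces C1. At the top of the barrier the torsion C9-C6-C4-C1 comes to 180°. Where C9 passes C8, H7···H8 closes to 1.83 Å at the top of the barrier. At the top of the barrier, where N2 meets C1, N2···H5 is down to 2.46 Å. The angle C9-C6-C4 reads 130° at the top of the barrier, against 127° in the starting form and 127° in the final form. C6-C4 stays at 1.48 Å throughout. The potential imitates ωB97M-V in def2-TZVPD. The end lies at 0.0 kcal/mol against the start, which counts as level. A second flat form, C9 beside C1, was left out.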